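`[RhH2+:4]<-1<-2(<-[P:1](C(C)C)(CC[P:3]1(C(C)C)C(C)C)C(C)C)(<-[CH2:2]=[CH:6]2CN(C(NN=C(c1ccccc1)c1ccccc1)=S)CC=C)<-[OH]C`

The organic partner is the benzophenone thiosemicarbazone with two allyl arms on its terminal nitrogen, and it sits on rhodium through the alkene of one arm, with C2 and C6 held side-on by Rh4: `[RhH2+:4]<-1<-2(<-[P:1](C(C)C)(CC[P:3]1(C(C)C)C(C)C)C(C)C)(<-[CH2:2]=[CH:6]2CN(C(NN=C(c1ccccc1)c1ccccc1)=S)CC=C)<-[OH]C>>[RhH+:4]<-1(<-[P:3](C(C)C)(CC[P:1]1(C(C)C)C(C)C)C(C)C)([C@H:6]([CH3:2])CN(C(=S)NN=C(c1ccccc1)c1ccccc1)CC=C)<-[OH]C`. In the starting complex Rh4 bears bis(diisopropylphosphino)ethane and methanol. The diphosphine closes a ring with Rh4 through its ethane bridge, while the second allyl arm, the thiocarbonyl sulfur and both phenyl rings stay away from the metal. What happens here is a hydride shift from a cationic rhodium dihydride to the end carbon of a bound alkene. C2-H4 forms, and Rh4-H4 and Rh4-C2 pass into an agostic contact. C6 stays on Rh4, and in the final form it carries C2 as a methyl group, along with the methylene that leads to the nitrogen. The alkene starts lined up with the bond from Rh4 to H4, so no turn is in the barrier. The system bears one positive charge in all, and no counterion was included. The source of both energies and geometries is OrbMol v2 (a neural network potential).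

The forecaster was given a note on the starting form, the drawing and the kind of step, and no number. It reasoned that the positive charge made H4 less hydridic but also left the alkene weakly held, with little back-donation from the metal, and that the path needed little reorganisation. Delivery of H4 to the terminal carbon left a secondary alkyl on rhodium, and the forecaster judged that the isopropyl groups would press against this branched alkyl and its aminomethyl arm, adding a little to the barrier and limiting the energy gained. It also thought that the remaining hydride and the new alkyl would loosen the bonds to methanol or phosphorus. The exchange of a metal-hydrogen bond and an alkene pi bond for a carbon-hydrogen bond and a metal-carbon bond looked favourable, but the electron-poor product, with perhaps only a weak agostic contact, kept the expected gain moderate. The forecaster therefore pictured a facile insertion with some steric cost, passing through a fairly early to middling saddle with H4 still clearly on the metal.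

OrbMol v2 was fitted to ωB97M-V/def2-TZVPD; a small network taught at that level on like steps corrected its electronic energies. Zero-point energy is missing from the electronic energies, and a hydrogen moves in this step. Counting starts at the starting minimum, in gas-phase electronic energy. The calculation gives a climb of 3.8 kcal/mol to the saddle point and a return barrier of 5.3 kcal/mol. A single starting conformer lies behind the barrier. On the barrier the forecaster offered 9.0 kcal/mol, which is 5.2 kcal/mol too high. The step ends 1.5 kcal/mol below its start. For end minus start the forecast came to -6.0 kcal/mol, 4.5 kcal/mol too low.

The geometries follow H4 from the metal to carbon. Rh4-H4 is 1.57 Å in the starting form, 1.62 Å at the top of the barrier and 1.88 Å in the final form. On Rh4-H4 at the saddle point the forecaster offered 1.70 Å, which is 0.08 Å too long. The saddle-point length of C2-H4 is left out, as the method fixes it less well. In the final form C2-H4 reads 1.18 Å. At the top of the barrier Rh4-C2 comes to 2.25 Å; it is 2.27 Å in the starting form and 2.35 Å in the final form. At the end H4 and C2 are held by Rh4 in an agostic contact that is not drawn.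

The remaining bonds of the reacting centre and the chelate complete the picture. C6-C2 is 1.42 Å at the top of the barrier, against 1.38 Å in the starting form and 1.50 Å in the final form. Rh4-C6 is 2.14 Å at the top of the barrier and 2.06 Å in the final form. Rh4-P1 measures 2.36 Å at the top of the barrier, against 2.41 Å in the starting form and 2.26 Å in the final form. Rh4-P3 runs from 2.28 Å in the starting form to 2.32 Å at the top of the barrier and to 2.37 Å in the final form. Forms with the ligands rearranged were not computed. Just this one step of the cycle was computed.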